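The azide `O=[N+]([O-])c1cccc([N:4]=[N+:5]=[N-:9])c1` carries its aryl ring on N4, with a nitro group at the meta position of that ring, and N9 is the unsubstituted terminal nitrogen. The lactone `O=C1OC[CH:1]=[CH:6]1` has a five-membered ring in which C6 stands next to the ring carbonyl and C1 next to the ring methylene, and these two carbons share the double bond. The reaction as drawn is `O=[N+]([O-])c1cccc([N:4]=[N+:5]=[N-:9])c1.O=C1OC[CH:1]=[CH:6]1>>O=C1OC[C@H:1]2[N:4](c3cccc([N+](=O)[O-])c3)[N:5]=[N:9][C@@H:6]12`. The step drawn here, read from left to right, is a 1,3-dipolar cycloaddition of an azide to an alkene. Two bonds form, N4-C1 and N9-C6, and a ring of five atoms closes on the lactone: C1, N4, N5, N9 and C6.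

The forecaster reasoned that azide additions to ordinary disubstituted alkenes were sluggish. It reasoned that the cyclic alkene and the electronic match between an electron-poor azide and an electron-poor alkene would help only modestly. The forecaster assumed that the cis-fused bicyclic product would add a further cost. For the reaction energy, the forecaster reasoned that exchanging a nitrogen-nitrogen pi bond and a carbon-carbon pi bond for two carbon-nitrogen sigma bonds would release energy. It expected the lost conjugation between aryl ring and azide to keep that release moderate.

For the energies, what follows is electronic energy at ωB97M-V/def2-TZVP on geometries from B3LYP-D3(BJ)/def2-SVP in the gas phase, with each barrier counted from the separated molecules, wherever nothing else is named. The calculation arrives at a barrier that comes to 19.4 kcal/mol in electronic energy above the separated molecules at ωB97M-V/def2-TZVP//B3LYP-D3(BJ)/def2-SVP in the gas phase. The blind forecast of 21.0 kcal/mol for the barrier in electronic energy above the separated molecules at ωB97M-V/def2-TZVP//B3LYP-D3(BJ)/def2-SVP in the gas phase proved 1.6 kcal/mol too high, which counts as a hit. The zero-point term leads to a barrier that comes to 20.3 kcal/mol in electronic energy with zero-point energy above the separated molecules at ωB97M-V/def2-TZVP//B3LYP-D3(BJ)/def2-SVP in the gas phase. Enthalpy comes next, with a barrier that comes to 19.9 kcal/mol in enthalpy above the separated molecules at ωB97M-V/def2-TZVP//B3LYP-D3(BJ)/def2-SVP in the gas phase.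

The free energy of activation is the difference in Gibbs energy between the saddle point and the separated molecules, the quantity that enters a rate expression. Harmonic treatment of the vibrations delivers a barrier that comes to 32.9 kcal/mol in free energy (harmonic, 1 atm) above the separated molecules at ωB97M-V/def2-TZVP//B3LYP-D3(BJ)/def2-SVP in the gas phase. Treating the low modes after Grimme yields a barrier that comes to 34.0 kcal/mol in free energy (low modes after Grimme, 1 atm) above the separated molecules at ωB97M-V/def2-TZVP//B3LYP-D3(BJ)/def2-SVP in the gas phase. A change of standard state gives a barrier that comes to 31.0 kcal/mol in free energy (harmonic, 1 M) above the separated molecules at ωB97M-V/def2-TZVP//B3LYP-D3(BJ)/def2-SVP in the gas phase. That standard state, with the Grimme treatment of low modes, brings a barrier that comes to 32.2 kcal/mol in free energy (low modes after Grimme, 1 M) above the separated molecules at ωB97M-V/def2-TZVP//B3LYP-D3(BJ)/def2-SVP in the gas phase.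

The step ends with a reaction energy that comes to -17.6 kcal/mol in electronic energy between the minima at the two ends of the path at ωB97M-V/def2-TZVP//B3LYP-D3(BJ)/def2-SVP in the gas phase. The geometry method returns a reaction energy that comes to -12.8 kcal/mol in electronic energy between the minima at the two ends of the path at B3LYP-D3(BJ)/def2-SVP in the gas phase. The step also has a reaction energy that comes to -25.3 kcal/mol in electronic energy between the separate, relaxed molecules of the two sides at ωB97M-V/def2-TZVP//B3LYP-D3(BJ)/def2-SVP in the gas phase. The blind forecast of -22.0 kcal/mol for the reaction energy in electronic energy between the separate, relaxed molecules of the two sides at ωB97M-V/def2-TZVP//B3LYP-D3(BJ)/def2-SVP in the gas phase proved 3.3 kcal/mol too high.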